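Phenyl member: `C[C:9]([CH3:4])=[CH:1]/[C:2](C)=[N:6]/c1ccccc1>>C[C:9](=[CH2:4])/[CH:1]=[C:2](/C)[NH:6]c1ccccc1`. Propyl member: `CCC/[N:6]=[C:2](\C)[CH:1]=[C:9](C)[CH3:4]>>CCC[NH:6]/[C:2](C)=[CH:1]\[C:9](C)=[CH2:4]`. The two reactions drawn here belong to one class: read from left to right, each is a [1,5] sigmatropic shift of hydrogen from a methyl group, cis to the imine carbon and facing the lone pair of nitrogen, to the nitrogen of a 1-azadiene, giving a dienamine.

Both reactions share one skeleton and one set of bond changes. Each reactant has a five-atom chain, N6, C2, C1, C9, C4, with double bonds at C2-N6 and C9-C1. C2 carries a methyl group, C9 carries a further methyl group besides C4, and C1 carries one hydrogen. C4 is itself a methyl carbon, and H4 is one of its three hydrogens. In both members the H4-N6 bond forms and the H4-C4 bond breaks. Along the chain, C4-C9 rises to a double bond, C1-C2 rises to a double bond, C9-C1 drops to a single bond and C2-N6 drops to a single bond. The one group that is changed is the substituent on N6: a phenyl ring in the phenyl member, an unbranched propyl chain in the propyl member. It sits directly on N6, one of the two atoms of the new H4-N6 bond. Each product is a dienamine, with C4 now a methylene end and N6 carrying the former H4 beside its group.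

At 1.0 kcal/mol or less a gap counts as too close to call; each structure is optimised at B3LYP-D3(BJ)/def2-SVP, and the harmonic frequencies are computed on it at the same level; the two barriers have the same kind of zero: the reactant at its lowest located minimum; the numbers compared are barriers at B3LYP-D3(BJ)/def2-SVP in the gas phase; the free energies are for 298.15 K, each molecule taken as an ideal gas at 1 atm. In electronic energy one finds a barrier of 24.7 kcal/mol for the phenyl member and of 23.6 kcal/mol for the propyl member; the propyl member's is the lower by 1.1 kcal/mol. The phenyl member comes to a barrier of 22.8 kcal/mol in free energy, the propyl member to one of 22.3 kcal/mol; the gap, 0.5 kcal/mol, is too close to call. The change from electronic energy to free energy moves the phenyl member's barrier by -1.9 kcal/mol and the propyl member's by -1.3 kcal/mol: the gap (the propyl member's barrier less the phenyl member's) goes from -1.1 kcal/mol to -0.5 kcal/mol and so moves by 0.6 kcal/mol. With 188 pairs of 146 reactions of this class counted, 1.9 kcal/mol is the median size of a barrier's move and 0.3 kcal/mol that of a gap's; eight of ten gaps move by 0.7 kcal/mol or less; of the 106 pairs with a called gap in electronic energy the order is the same in free energy for 91, the other way round for none and too close to call for 15; this pair is among those counted. If a further pair of this class is in question, the estimate of the gap in free energy is the gap in electronic energy, to within 0.7 kcal/mol in eight cases of ten; a single barrier is another matter: its median move, 1.9 kcal/mol, is at least twice the gap's, 0.3 kcal/mol; the 0.7 kcal/mol comes from the spread of the gaps' moves and says nothing of the error of the harmonic treatment. Here the gap moves by 0.6 kcal/mol, which is within the allowance of 0.7 kcal/mol; and the order that is called in electronic energy cannot be called in free energy.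

How often such an estimate holds was counted on some computed cases of the class; for further cases it may hold less often.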